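`COc1ccc([C:8]2=[CH:9][S:5][C@@H:3]2C)cc1>>COc1ccc(/[C:8]([CH:9]=[S:5])=[CH:3]\C)cc1`

`C[C@@H:3]1[S:5][CH:9]=[C:8]1C(=O)C(F)(F)F>>C/[CH:3]=[C:8](\C(=O)C(F)(F)F)[CH:9]=[S:5]`

Read from left to right, both reactions drawn here are of one class: each is a four-electron ring opening of a 2H-thiete.

One group is changed between the two structures: the 4-methoxyphenyl member carries a 4-methoxyphenyl ring on C8, and the trifluoroacetyl member carries a trifluoroacetyl group there. Each reactant is a four-membered ring with one sulfur atom and one carbon-carbon double bond. Going round the ring, the atoms are C3, S5, C9 and C8. C3 is the saturated ring carbon and bears a methyl group and a hydrogen, C9 bears a hydrogen, and the double bond runs between C8 and C9. In both reactions S5-C3 breaks and the ring opens. S5-C9 rises to a double bond, C8-C3 rises to a double bond, and C9-C8 drops to a single bond. The changed group sits directly on a reacting atom: C8 is bonded to C3, the carbon end of the bond that breaks. In the 4-methoxyphenyl member, C8 is bonded to a benzene ring carbon, with the methoxy group at the para position of that ring. In the trifluoroacetyl member, C8 is bonded to a carbonyl carbon that also bears the trifluoromethyl group. Each product is an open-chain thioaldehyde: the C9 and S5 unit hangs on C8, and C3 keeps its methyl group.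

No structure is optimised anew for the other kind of energy: geometries and harmonic frequencies are those of B3LYP-D3(BJ)/def2-SVP; the level B3LYP-D3(BJ)/def2-SVP and the gas phase apply to every barrier here; either member's barrier starts from the reactant at its lowest located minimum; at 1.0 kcal/mol or less a gap counts as too close to call; a free energy here means 298.15 K and an ideal gas at 1 atm for every molecule.

In electronic energy the barrier is 22.3 kcal/mol for the 4-methoxyphenyl member and 20.3 kcal/mol for the trifluoroacetyl member: the trifluoroacetyl member has the lower barrier, by 2.0 kcal/mol.

In free energy one finds a barrier of 20.8 kcal/mol for the 4-methoxyphenyl member and of 19.4 kcal/mol for the trifluoroacetyl member; the gap is 1.4 kcal/mol, and the lower barrier is the trifluoroacetyl member's.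

The 4-methoxyphenyl member's barrier moves by -1.5 kcal/mol from electronic energy to free energy, the trifluoroacetyl member's by -0.9 kcal/mol; the gap, the trifluoroacetyl member's barrier less the 4-methoxyphenyl member's, goes from -2.0 kcal/mol to -1.4 kcal/mol: a move of 0.6 kcal/mol.

Among 114 counted pairs that 91 reactions of the class form, the same change of the kind of energy moves a barrier by 1.2 kcal/mol in the median and a pair's gap by 0.2 kcal/mol, sizes without sign; eight of ten gaps move by 0.5 kcal/mol or less; the order that is called in electronic energy, in 72 pairs, stands in free energy in 69, is turned round in none and is too close to call in 3; this pair is among those counted.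

Should a further pair of this class come up, the gap in free energy is usually found within 0.5 kcal/mol of the gap in electronic energy; a single barrier is another matter: its median move, 1.2 kcal/mol, is at least twice the gap's, 0.2 kcal/mol; how true the harmonic treatment is lies outside these numbers.

Here the gap moves by 0.6 kcal/mol, which is beyond the allowance of 0.5 kcal/mol; the trifluoroacetyl member has the lower barrier in electronic energy and in free energy alike: the order holds.

How often such an estimate holds was counted on some computed cases of the class; for further cases it may hold less often.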